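In `O=[C:7]=[CH:5]Cl.FC(F)C[CH:2]=[O:9]>>O=[C:7]1[C@H:5](Cl)[C@H:2](CC(F)F)[O:9]1`, a chlorine and a hydrogen sit on C5, and next to it stands C7, which has two double bonds, one to C5 and one to a terminal oxygen. The other partner is an aldehyde. Its carbon C2 bears a hydrogen, a double bond to O9 and a methylene group, and that methylene leads on to a carbon with two fluorines. No fluorine stands on a reacting atom, whereas the chlorine does.

What do these atoms become? The product, `O=[C:7]1[O:9][C@@H:2](CC(F)F)[C@H:5]1Cl`, is a four-membered ring of three carbons and one oxygen, with a carbonyl group on the ring. Going round it, one meets C7, C5, C2, O9 and then C7 again. C7 keeps its terminal oxygen, which is now the carbonyl oxygen. C5 keeps its chlorine and hydrogen, and C2 keeps its hydrogen and its fluorinated chain.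

Which bonds change? Two bonds form. C5-C2 forms between the chlorine-bearing carbon of one partner and the aldehyde carbon of the other. C7-O9 forms between the carbon with two double bonds and the aldehyde oxygen. C5-C7 drops to a single bond, and C2-O9 drops to a single bond. No bond breaks in the reaction as drawn, and each of the four atoms takes one new neighbour.

What else does the drawing of the product carry? C5 and C2 are stereocentres in it: C5 holds chlorine, hydrogen, C7 and C2, while C2 holds hydrogen, the chain, O9 and C5.

What does it cost to reach the saddle point of this step?

Energies are electronic, at B3LYP-D3(BJ)/def2-SVP; the barrier is counted from the complex of the two partners; each number in a solvent rests on single points at the gas-phase geometries and is set against the gas phase; 0.5 kcal/mol or less counts as about the same. The calculation finds a barrier of 23.7 kcal/mol in the gas phase for this step. With the conductor-like model, acetonitrile lowers the barrier by 0.7 kcal/mol; toluene lowers it by 0.4 kcal/mol: the second counts as about the same as in the gas phase. With SMD, acetonitrile lowers the barrier by 1.5 kcal/mol; toluene lowers it by 0.8 kcal/mol. For acetonitrile SMD leaves the barrier 0.8 kcal/mol below the conductor-like model's, the larger of the two gaps between the models.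

Charges are IAO charges. The labelled atoms are, as drawn, C7 and C5 of the ketene and C2 and O9 of the aldehyde; at them C5-C2 and C7-O9 form, while C5-C7 and C2-O9 each drop to a single bond. Signs aside, the labelled atoms bear 0.16 e less charge at the transition state than at the reactant end of the path. In every 100 steps computed alike whose labelled atoms bear over 0.10 e less charge, signs aside, at the transition state, acetonitrile in the conductor-like model lowers the barrier in 31, raises it in 34 and leaves it about the same in 35: this step belongs to the 31 with the lower barrier; in SMD acetonitrile lowers this step's barrier.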